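`C[Si](C)(C)[N:4]=[N+:8]=[N-:6].C[C:3](C)=[CH2:7]>>C[Si](C)(C)[N:4]1[N:8]=[N:6][C:3](C)(C)[CH2:7]1`

`C[Si](C)(C)[N:4]=[N+:8]=[N-:6].C[C:3](C#N)=[CH2:7]>>C[Si](C)(C)[N:4]1[N:8]=[N:6][C@@:3](C)(C#N)[CH2:7]1`

One class holds both reactions shown: taken from left to right as drawn, either one is a 1,3-dipolar cycloaddition of an azide to an alkene.

In both reactions the left-hand side holds the same azide, a chain of N4, N8 and N6 with a trimethylsilyl group on N4, beside an alkene whose double bond joins the methylene end C7 to C3. In both alkenes C3 also carries one methyl group. Each right-hand side holds a single molecule, a ring of five atoms running N4, N8, N6, C3, C7. The right-hand side has two bonds that the left-hand side does not: N4-C7 and N6-C3, and these close the ring. Two double bonds of the left-hand side are gone: N4-N8 drops to a single bond, and C7-C3 drops to a single bond. The one group that is changed stands on C3. The methyl member has a second methyl group there; the cyano member has a cyano group, attached through its carbon. On the left-hand side this group is on the alkene carbon at the other end of the double bond from C7. On the right-hand side it is on the ring carbon C3, now bonded to N6 and C7: on both sides, an atom whose bonds change.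

Lower means further towards the negative; at 1.0 kcal/mol or less apart, two reaction energies are too close to call; the same structures, those optimised in the gas phase, are used in both media; either member's reaction energy is a difference between the separate, relaxed molecules of the two sides: right-hand side less left-hand side; what is compared throughout is the electronic reaction energy at B3LYP-D3(BJ)/def2-SVP.

The methyl member has a reaction energy of -20.9 kcal/mol in the gas phase, the cyano member one of -16.4 kcal/mol, so that the methyl member lies 4.5 kcal/mol lower.

In a conductor-like polarizable continuum model of toluene, -21.5 kcal/mol is computed as the reaction energy of the methyl member, -16.9 kcal/mol as that of the cyano member; the methyl member's reaction energy is the lower of the two, by 4.6 kcal/mol.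

The cyano member's reaction energy less the methyl member's equals the energy of an exchange on paper, in which the cyano member's reaction runs forwards and the methyl member's backwards.

The shifts from the gas phase to the conductor-like model of toluene are -0.6 kcal/mol (the methyl member) and -0.5 kcal/mol (the cyano member); with its sign, the difference is +4.5 kcal/mol before and +4.6 kcal/mol after the change, 0.1 kcal/mol apart.

From 758 reactions of this class 837 pairs were formed and counted: a reaction energy shifts by 0.5 kcal/mol in the median, a difference by 0.3 kcal/mol (sizes only); eight in ten differences change by 0.7 kcal/mol at most; a lower member is named in the gas phase in 574 pairs; in the conductor-like model of toluene that member stays lower in 541, gives way in none, and the call is too close in 33; the pairs counted for the class include this pair.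

If a further pair from the class is to be judged, take the difference as it stands in the gas phase and use that value in the conductor-like model of toluene: eight pairs out of ten stay within 0.7 kcal/mol; the lower member stays the lower in 541 of 574 pairs that can be ranked; a difference changes by 0.3 kcal/mol in the median, a reaction energy on its own shifts by 0.5 kcal/mol: more, though not twice as much; the counts compare one setting with the other and give no verdict on the continuum model.

The rule, applied to this pair, misses by 0.1 kcal/mol, within the 0.7 kcal/mol allowed; the methyl member stays the lower member, in the gas phase and in the conductor-like model of toluene.

How often such an estimate holds was counted on some computed cases of the class; for further cases it may hold less often.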